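Two bonds have to break in `O=[S@@:1]1[CH2:7][CH:2]=[CH:4][C@H:5](c2cccc(F)c2)[O:6]1>>O=[S:1]=[O:6].Fc1cccc(/[CH:5]=[CH:4]\[CH:2]=[CH2:7])c1`: C7-S1 and C5-O6. As drawn, from left to right, this step is a retro-hetero-Diels-Alder loss of sulfur dioxide from a sultine to a diene.

Now the atoms, going round the ring. The sultine `O=[S@@:1]1[CH2:7][CH:2]=[CH:4][C@H:5](c2cccc(F)c2)[O:6]1` is a six-membered ring of S1, C7, C2, C4, C5 and O6, closed by the bond from O6 back to S1. S1 is bonded to C7 and O6 inside the ring and carries one further oxygen outside it, doubly bonded and unlabelled. C7 is a methylene group between S1 and C2. C2 and C4 are joined by the one carbon-carbon double bond of the ring, and each carries a single hydrogen. C5 stands between C4 and O6 and bears one hydrogen and an aryl group: a phenyl ring with a fluorine meta to the carbon attached to C5. S1 and C5 are both stereocentres as drawn.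

Two molecules stand on the product side. Sulfur dioxide `O=[S:1]=[O:6]` is S1 with O6 and the unlabelled oxygen. The diene `[CH2:7]=[CH:2]/[CH:4]=[CH:5]\c1cccc(F)c1` is the four-carbon chain C7, C2, C4, C5, with a methylene end at C7 and the aryl group on C5. As drawn, C2 and the aryl group are cis across the double bond between C4 and C5.

Bookkeeping for the step: C7-S1 breaks and C5-O6 breaks, and four bonds change order. O6-S1 rises to a double bond. C7-C2 rises to a double bond. C4-C5 rises to a double bond. C2-C4 drops to a single bond. Every atom pair that ends up double-bonded is already joined in the sultine, and the one step takes the ring apart into the two molecules.

As for what sits on the reacting atoms: S1 has its unlabelled oxygen, C5 has the aryl group, and C7, C2 and C4 carry hydrogen alone. At the transition state the reacting atoms form a ring of six atoms, exo in shape.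

How far along the path from the sultine to the two products does the saddle point stand?

A bond's progress is the share made of its change in Wiberg bond order from end to end of the path; the energies, electronic, in the gas phase, at B3LYP-D3(BJ)/def2-SVP, count from the minimum at the reactant end of the path. This step's barrier is 18.2 kcal/mol and its reaction energy +5.7 kcal/mol. The saddle point has C7-S1 at 2.27 Å (bond order 0.44) and C5-O6 at 1.99 Å (bond order 0.38). There the two breaking bonds have come 55% of their way on the mean; in its class, 134 steps computed alike, the median is 55% and eight of ten lie between 52% and 57%: this step lies inside that span. Of these steps the half with a reaction energy of +6.8 kcal/mol or under has its saddle points at a median of 54%, the other half at 56%: in this class the bonds have come less far at the saddle points of the less uphill steps; this step is of the less uphill half. Three classes computed alike, in the order of their median reaction energies, each with that median and with the median of how far the bonds have come at its saddle points: a 1,3-dipolar cycloaddition of a nitrile oxide to an alkene, 1,479 steps: -34.6 kcal/mol, 26%; a cycloreversion of a primary ozonide to a carbonyl oxide and a carbonyl compound, 32 steps: -10.1 kcal/mol, 54%; this step's class, 134 steps: +6.8 kcal/mol, 55%. Eight of ten or more of the steps of this step's class keep within 3 points of its median; allow for as much on a next step of the class; less far the less uphill that next step is. At the more reliable ωB97M-V/def2-TZVP the median reaction energy for the 1,3-dipolar cycloaddition of a nitrile oxide to an alkene would be about -45 kcal/mol in place of -34.6 kcal/mol.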